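On the left stand two small molecules, each with its working group in plain view, and the labels mark the atoms that take part: `[CH3:8][OH:3].CCC[CH:2]=[O:6]>>[CH2:8]=[O:3].CCC[CH2:2][OH:6]`. The step drawn here, read from left to right, is an uncatalysed transfer of two hydrogens from an alcohol to a carbonyl group.

The alcohol is methanol, `[CH3:8][OH:3]`. Its carbon, C8, carries three hydrogens, one of them named H8, and the oxygen O3, and O3 carries H3. No carbon chain stands on C8. The carbonyl partner is butanal, `CCC[CH:2]=[O:6]`. Its carbonyl carbon, C2, is an aldehyde carbon: it carries one hydrogen, a straight propyl chain and a double bond to O6. O6 bears nothing else. The chain has no branch and no second functional group, and its three carbons stay as drawn on both sides of the arrow.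

Four bonds to hydrogen change, two on each molecule. On the methanol, H8-C8 breaks and O3-H3 breaks. On the butanal, H8-C2 forms and H3-O6 forms. The hydrogen H8 passes from carbon to carbon, and the hydrogen H3 passes from oxygen to oxygen. Between the heavy atoms, C8-O3 rises to a double bond and C2-O6 drops to a single bond. No carbon-carbon bond forms or breaks anywhere in the step.

On the right stand formaldehyde, `[CH2:8]=[O:3]`, and butanol, `CCC[CH2:2][OH:6]`, where C2 now carries two hydrogens and O6 carries the former H3.

Gas phase, electronic energies, barriers from the separated molecules; the geometries come from B3LYP-D3(BJ)/def2-SVP. +8.3 kcal/mol: by so much this step's barrier moves from B3LYP-D3(BJ)/def2-SVP, 23.1 kcal/mol, to ωB97M-V/def2-TZVP, 31.4 kcal/mol. Eight of ten of the 123 steps of its class computed alike show a move between +8.6 kcal/mol and +10.0 kcal/mol, with a median of +9.2 kcal/mol: this step lies under the lower end of that span. A next step of this class computed alike: its barrier at B3LYP-D3(BJ)/def2-SVP plus the class's median, give or take 0.8 kcal/mol, is what to expect at ωB97M-V/def2-TZVP: it held in eight of ten or more of these steps. On this step itself 23.1 kcal/mol with the median added gives 32.3 kcal/mol, 0.9 kcal/mol from the 31.4 kcal/mol at ωB97M-V/def2-TZVP: outside that allowance; taken as it is, the barrier at B3LYP-D3(BJ)/def2-SVP misses that at ωB97M-V/def2-TZVP by 8.3 kcal/mol; this step is itself among the 123 steps counted.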